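The forecaster looked at `Fc1ccc([C:4]#[N+:1][CH2-:5])cc1.C[C:7]#[C:9]C=O>>C[C:7]1=[C:9](C=O)[C:4](c2ccc(F)cc2)=[N:1][CH2:5]1` and reasoned that the ylide carbon C5 should carry a high-lying occupied orbital. The step drawn here, read from left to right, is a 1,3-dipolar cycloaddition of a nitrile ylide to an alkyne. Partner A is `[CH2-:5][N+:1]#[C:4]c1ccc(F)cc1`, which bears N1, C4 and C5, and partner B is `C[C:7]#[C:9]C=O`, which bears C7 and C9. Two bonds form, C4-C9 and C5-C7. The aldehyde group stands on C9 and the methyl group on C7. The product has a five-membered ring.

The forecaster reasoned that the empty orbital of the alkyne should be largest at C7, the carbon remote from the carbonyl. It reasoned that donation from C5 into C7 would be the main interaction. The forecaster expected C5-C7 to be the shorter of the two distances at the saddle point. It expected C4-C9 to stay longer, with the linear nitrile carbon still distant from the carbon next to the aldehyde. The forecaster reasoned that both distances should remain well above a typical single bond. It expected the ylide to keep most of its linear shape and the alkyne to bend only a little. The transition state should therefore come early on the path. The forecaster argued that a favourable orbital match and a reactive dipole should give a low barrier.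

Does the path pass over one saddle point or several? The optimised structure has a single imaginary frequency of 312i cm-1, and the path has a single stage. How high does that saddle point stand? The setting, unless another is named: electronic energy, ωB97X-D/def2-TZVP//B3LYP-D3(BJ)/def2-SVP, the gas phase, with a barrier measured from the separated molecules. In the calculation, on the geometries optimised at B3LYP-D3(BJ)/def2-SVP, the saddle point's and those of the minima on both sides, the barrier in electronic energy above the separated molecules in the gas phase comes to 3.0 kcal/mol at M06-2X/def2-TZVP, 2.4 kcal/mol at ωB97X-D/def2-SVP and 4.1 kcal/mol at ωB97X-D/def2-TZVP. The blind forecast of 7.0 kcal/mol for the barrier in electronic energy above the separated molecules at ωB97X-D/def2-TZVP//B3LYP-D3(BJ)/def2-SVP in the gas phase proved 2.9 kcal/mol too high.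

What does the shape at the saddle point cost each partner? The electronic distortion energy of partner B at B3LYP-D3(BJ)/def2-SVP in the gas phase, 6.8 kcal/mol, is smaller than that of partner A, 10.3 kcal/mol. Set against those costs is an electronic interaction energy of -18.4 kcal/mol between the two distorted partners at the transition state at B3LYP-D3(BJ)/def2-SVP in the gas phase. What waits at the end of the path? The computed answer is a reaction energy that comes to -95.1 kcal/mol between the separate, relaxed molecules of the two sides, in electronic energy at ωB97X-D/def2-TZVP//B3LYP-D3(BJ)/def2-SVP in the gas phase.

Which pair of frontier orbitals stands closer? Partner A offers the HOMO of partner A at -5.5 eV at B3LYP-D3(BJ)/def2-SVP, and partner B offers the LUMO of partner B at -1.8 eV at B3LYP-D3(BJ)/def2-SVP. The gap from the HOMO of partner B to the LUMO of partner A at B3LYP-D3(BJ)/def2-SVP, 5.8 eV, is larger than the gap from the HOMO of partner A to the LUMO of partner B at B3LYP-D3(BJ)/def2-SVP, 3.7 eV. Does anything cross between the partners by the saddle point? Bond orders are Wiberg bond orders in the IAO basis and charges are IAO charges, at B3LYP-D3(BJ)/def2-SVP. Partner A has given up 0.23 e of charge at the transition state, and partner B has taken up 0.23 e of charge at the transition state.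

Where do the forming bonds stand at that saddle point? The distance to check now is C5-C7. The optimised structure shows C5-C7 at 2.28 Å at the transition state. The forecast of 2.25 Å for C5-C7 proved 0.03 Å too short, which counts as a hit. The other new bond shows C4-C9 at 2.66 Å. The forecast of 2.80 Å for C4-C9 proved 0.14 Å too long, which counts as a hit. What do these distances come to at the end of the path? There the calculation has C5-C7 at 1.50 Å at the product end of the path and C4-C9 at 1.51 Å.

How much bonding do the distances at the saddle point carry? The structure holds a C5-C7 bond order of 0.27 at the transition state and a C4-C9 bond order of 0.11. In the old framework the same point has a C9-C7 bond order of 2.48 and a C5-N1 bond order of 1.41. How far along the way from start to finish does that place each new bond? C5-C7 has made 26% of its change in bond order, and C4-C9 has made 10% of its change in bond order. On average the two forming bonds stand at 18% of their change in bond order. The blind forecast that the transition state would be early holds: the saddle point is early.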